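The bonds to make in `Fc1ccc([N:7]=[N+:4]=[N-:3])cc1.CCO[C:1](C)=[CH2:2]>>CCO[C@:1]1(C)[N:7](c2ccc(F)cc2)[N:4]=[N:3][CH2:2]1` are N7-C1 and N3-C2. The drawing asks for more than that: C1-C2 drops to a single bond, and N7-N4 drops to a single bond as well. The product is a five-membered ring.

This drawing carries the ethoxy member, with `[CH2:2]=[C:1](C)OCC` as the partner of the azide `[N-]=[N+]=Nc1ccc(F)cc1`. The acetyl member has `[CH2:2]=[C:1](C)C(C)=O` in its place, and the azide stays as it is. Exactly one group differs. It stands directly on C1, an atom that takes on a new bond, while C2 at the other end of the double bond carries only hydrogens.

What does swapping acetyl for ethoxy do to the barrier? Which of the two new bonds answers to the change, and what happens to the charges on the reacting atoms?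

We fix our convention on the board: unless something else is named, barriers are counted from the separated molecules and given in electronic energy, in the gas phase, at ωB97M-V/def2-TZVP//B3LYP-D3(BJ)/def2-SVP. In the calculation, going from the acetyl member to the ethoxy member raises the barrier in electronic energy above the separated molecules at ωB97M-V/def2-TZVP//B3LYP-D3(BJ)/def2-SVP in the gas phase by 4.5 kcal/mol, from 16.2 kcal/mol to 20.7 kcal/mol.

Now we stand at each transition state and take the bonds one at a time. For this part of the discussion, by bond order is meant the Wiberg bond order in the IAO basis, by charge the IAO charge, at B3LYP-D3(BJ)/def2-SVP. The group sits on C1, and N7-C1 is the new bond that ends there. N7-C1 at the transition state of the ethoxy member, 2.31 Å, is longer than that bond at the transition state of the acetyl member, 2.23 Å. The other new bond closes at C2, one atom away from the group. N3-C2 at the transition state of the acetyl member, 2.00 Å, and that bond at the transition state of the ethoxy member, 2.03 Å, are about the same.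

Which of the two new bonds has come further in each member? At the transition state of the acetyl member, N3-C2 is further along than N7-C1. N3-C2 is further along than N7-C1 at the transition state of the ethoxy member. And where on the path do these structures stand? The transition state is early in both members. Where does the step end? As computed, the reaction energy in electronic energy between the separate, relaxed molecules of the two sides at ωB97M-V/def2-TZVP//B3LYP-D3(BJ)/def2-SVP in the gas phase for the acetyl member, -28.9 kcal/mol, is higher than that for the ethoxy member, -30.6 kcal/mol.

Now we go through the charges atom by atom. On C1, where the group stands, the charge on C1 at the transition state of the ethoxy member, 0.28 e, is more positive than that at the transition state of the acetyl member, 0.01 e. On N7, the nitrogen bound for C1, the charge on N7 at the transition state of the ethoxy member, -0.24 e, is more negative than that at the transition state of the acetyl member, -0.19 e. At the other end of the double bond, on C2, the charge on C2 at the transition state of the ethoxy member, -0.35 e, is more negative than that at the transition state of the acetyl member, -0.27 e.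

Does the charge on C2 go along with the barrier in this pair?

In this pair the lower barrier in electronic energy above the separated molecules at ωB97M-V/def2-TZVP//B3LYP-D3(BJ)/def2-SVP in the gas phase goes with the less negative charge on C2 at the transition state.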